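The bonds to be made and broken can be read off the step as drawn: `COC(=O)[N-:5][N+:2](C)=[CH2:7].C[C:4]([N+](=O)[O-])=[CH2:9]>>COC(=O)[N:5]1[N:2](C)[CH2:7][CH2:9][C@:4]1(C)[N+](=O)[O-]`. Two bonds form. C7-C9 forms between the methylene carbon on N2 and the methylene end of the alkene. N5-C4 forms between the negatively charged nitrogen, which carries the methoxycarbonyl group, and the alkene carbon that bears the nitro group and a methyl group. C7-N2 drops to a single bond, and C9-C4 drops to a single bond. The dipole, `[CH2:7]=[N+:2](C)[N-:5]C(=O)OC`, holds the chain C7, N2, N5, with a methyl group on N2; the alkene, `[CH2:9]=[C:4](C)[N+](=O)[O-]`, holds C9 and C4. The product, `COC(=O)N1N(C)CC[C@]1(C)[N+](=O)[O-]`, holds a five-membered ring of two nitrogens and three carbons.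

The step drawn here, read from left to right, is a 1,3-dipolar cycloaddition of an azomethine imine to an alkene.

A word on the numbers to come: the setting, unless another is named: electronic energy, B3LYP-D3(BJ)/def2-SVP, the gas phase, with a barrier measured from the complex of the two partners. For the changing bonds, the bond orders are of Wiberg's kind, in the IAO basis. The path is followed here from the reactant end, with C7 and C9 as one pair of atoms to watch and N5 and C4 as the other. 2% of the way along the stretch of the path in which the bonds change, the electronic energy at B3LYP-D3(BJ)/def2-SVP in the gas phase lies 5.1 kcal/mol above the complex of the two partners; C7-C9 measures 2.67 Å (bond order 0.08), N5-C4 measures 2.87 Å (0.04).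

With those two pairs in view, where on the path does the transition state lie? The transition state comes at 36% of the stretch of the path in which the bonds change. Judged by how far the bond changes have come at the transition state, 32% on average (under 40% early, over 60% late), the transition state is early; the per cent of the stretch says where it lies on the way, which is another measure. The calculated structure at that saddle point has the endo shape.

How high is the climb to this saddle point? The calculation gives a barrier of 11.2 kcal/mol at B3LYP-D3(BJ)/def2-SVP in the gas phase, in electronic energy, above the complex of the two partners. The same saddle point carries a barrier of 15.4 kcal/mol at ωB97M-V/def2-TZVP//B3LYP-D3(BJ)/def2-SVP in the gas phase, in electronic energy, above the complex of the two partners.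

Do C7-C9 and N5-C4 change together, or one after the other? Along the path C7-C9 changes before N5-C4. And at what points of the stretch does each bond reach the middle of its change? C7-C9 reaches half of its change at 37% of the stretch of the path in which the bonds change, and N5-C4 reaches half of its change at 72% of that stretch. Which of the two has come further at the transition state? At the transition state, C7-C9 is further along than N5-C4. The path runs in one stage.

Now the same two atom pairs, C7 with C9 and N5 with C4, near the close of the stretch. 98% of the way along the stretch of the path in which the bonds change, the electronic energy at B3LYP-D3(BJ)/def2-SVP in the gas phase lies 17.2 kcal/mol below the complex of the two partners; C7-C9 measures 1.55 Å (bond order 0.98), N5-C4 measures 1.59 Å (0.88). From the point at 98% of that stretch the energy has 17.0 kcal/mol yet to fall to the minimum at the product end of the path. The whole step carries a -34.2 kcal/mol reaction energy at B3LYP-D3(BJ)/def2-SVP in the gas phase, in electronic energy, between the minima at the two ends of the path.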